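I look at the drawing first. The dipole is `O=C1CC[N+:5](=[CH2:9])[N-:7]1`, a five-membered ring. N5 carries the formal plus and the exocyclic methylene C9. N7 carries the formal minus and is bonded to the carbonyl carbon of the ring. One alkene is `C1CC1[CH:1]=[CH2:8]`, with a cyclopropyl group on C1. The other is `C[Se][CH:1]=[CH2:8]`, with a methylseleno group on C1. Everything else is identical. I write the first reaction out in full: `O=C1CC[N+:5](=[CH2:9])[N-:7]1.C1CC1[CH:1]=[CH2:8]>>O=C1CC[N:5]2[CH2:9][C@H:1](C3CC3)[CH2:8][N:7]12`. Two bonds form, C9-C1 and N7-C8. C9-N5 drops to a single bond, and C1-C8 drops to a single bond. C8 is a bare methylene end. So the varied group stands directly on an atom that gains a bond.

What would this swap do? The forecaster reasoned that the selenium lone pair would conjugate with the alkene and lift its highest occupied orbital. It thought that orbital would match an electron-poor dipole well. The forecaster judged the cyclopropyl group a weak donor through its bent ring bonds. It expected the large and polarizable selenium to interact attractively with the dipole. It assumed the long carbon-selenium bond would keep any size penalty small. The forecaster expected the methylseleno member to have the lower barrier, and it guessed a definite gap between the two.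

The setting, unless another is named: electronic energy, ωB97M-V/def2-TZVP//B3LYP-D3(BJ)/def2-SVP, the gas phase, with a barrier measured from the separated molecules. On the order of the two members, the blind forecast that the methylseleno member would have the lower barrier holds: the barrier in electronic energy above the separated molecules at ωB97M-V/def2-TZVP//B3LYP-D3(BJ)/def2-SVP in the gas phase for the methylseleno member, 9.4 kcal/mol, is lower than that for the cyclopropyl member, 12.2 kcal/mol. The blind forecast of 2.5 kcal/mol for the gap by which the methylseleno member would lie below the other, both barriers taken in electronic energy above the separated molecules at ωB97M-V/def2-TZVP//B3LYP-D3(BJ)/def2-SVP in the gas phase, came out 0.3 kcal/mol too small, which counts as a hit. With the cyclopropyl group swapped for the methylseleno group on C1, the barrier in electronic energy above the separated molecules at ωB97M-V/def2-TZVP//B3LYP-D3(BJ)/def2-SVP in the gas phase of the methylseleno member lies 2.8 kcal/mol below that of the cyclopropyl member.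

Now I go to the transition states and take the forming bonds one at a time. The group stands on C1. The bond to ask about next is C9-C1. In the optimised structures, C9-C1 at the transition state of the methylseleno member, 2.19 Å, is longer than that bond at the transition state of the cyclopropyl member, 2.15 Å. Then comes the bond at the bare methylene end. For this one, N7-C8 at the transition state of the methylseleno member, 2.18 Å, is shorter than that bond at the transition state of the cyclopropyl member, 2.22 Å.

How far have the two bonds come? Bond orders are Wiberg bond orders in the IAO basis, at B3LYP-D3(BJ)/def2-SVP. The mean share of their change in bond order that the two forming bonds have made at the transition state of the cyclopropyl member, 37%, and that at the transition state of the methylseleno member, 37%, are about the same. How evenly do they change? The cyclopropyl member shows a synchronicity of 0.89 at the transition state of the cyclopropyl member, and the methylseleno member shows a synchronicity of 0.94 at the transition state of the methylseleno member. C9-C1 and N7-C8 are about equally far along at the transition state of the methylseleno member. The transition state is early in both members.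

Where does the step end? The reaction energy in electronic energy between the separate, relaxed molecules of the two sides at ωB97M-V/def2-TZVP//B3LYP-D3(BJ)/def2-SVP in the gas phase for the methylseleno member, -46.3 kcal/mol, is lower than that for the cyclopropyl member, -44.5 kcal/mol.

One pair of barriers remains, taken at the level of the geometries. The barrier in electronic energy above the separated molecules at B3LYP-D3(BJ)/def2-SVP in the gas phase for the methylseleno member, 5.2 kcal/mol, is lower than that for the cyclopropyl member, 7.7 kcal/mol.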